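Faced with these structures, the forecaster thought of charge in the gas phase. The reaction as drawn is `CC(C)(C)O[C@:11](Oc1ccccc1)([N@H+:10](CCCc1ccccc1)[C@H]1CCCC[C@H]1NC(=O)c1ccc(F)cc1)[O-:8].[nH:4]1cccc[c:1]1=[O:2]>>C(=O)(c1ccc(cc1)F)N[C@@H]1CCCC[C@@H]1[N:10]([C@@:11](OC(C)(C)C)([OH:8])Oc1ccccc1)CCCc1ccccc1.c1ccc[c:1]([n:4]1)[OH:2]`.

As drawn, the step is a proton relay by way of 2-pyridone which converts a zwitterionic tetrahedral adduct into the neutral form.

On the left, C11 carries O8 with a formal negative charge and N10 with a formal positive charge. N10 bears H10, and N4 of the pyridone bears H4. Two bonds form, O8-H4 and H10-O2, and two break, N10-H10 and N4-H4.

How high should the barrier be? A charge-separated species in the gas phase should be very high in energy. The forecaster judged the alkoxide to be a far stronger base than the pyridone nitrogen anion. It thought the proton on N10 quite acidic because the neighbouring carbon carried three oxygens. Neutralising the charges should then be strongly downhill, even after paying for what the forecaster mistook for the less favourable tautomer of the pyridone; in the gas phase the hydroxy form is in fact slightly the more stable. Contacts between the two partners should pre-organise the relay. The forecaster concluded that the barrier should be low.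

How should the two protons stand at the transition state? The forecaster argued that the alkoxide supplied the driving force, so that H4 should move first. H4 should be roughly shared between N4 and O8. The forecaster reasoned that O2 would become basic only once H4 had largely left. The N10-H10 bond should therefore be stretched only moderately.

Now the calculation. The neural network potential OrbMol v2 yielded coordinates and energies. The zero is the starting minimum, in gas-phase free energy (1 atm, 298 K, Grimme's treatment of low modes); in that minimum the molecules lie together as a single complex.

The step has a barrier of 6.5 kcal/mol. The blind guess of 2.5 kcal/mol for the barrier lay 4.0 kcal/mol too low. For the step as a whole the calculation records a reaction energy that comes to 3.6 kcal/mol from start to end of the path, the products lying together as one complex. At this level the step is uphill, so the guess that it would be strongly downhill did not hold. Just one starting conformer and arrangement of the partners was followed.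

H4 comes next. The product has O8-H4 measuring 1.00 Å at the path's product end. The optimised transition state has O8-H4 of length 1.04 Å at the saddle. The forecast of 1.20 Å for O8-H4 proved 0.16 Å too long. On the other side of H4, the reactant has an N4-H4 distance of 1.04 Å at the reactant end, and the transition state shows N4-H4 of length 1.54 Å at the transition state.

How far have the bonds changed? GFN2-xTB provided the Wiberg bond orders. Around H4 the transition state has O8-H4 with a bond order of 0.67 at the transition state and N4-H4 with a bond order of 0.18. Among the bonds between heavy atoms, it has C11-O8 with a bond order of 1.07, N10-C11 with a bond order of 0.86 and O2-C1 with a bond order of 1.29.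

H10 remains. The product has an H10-O2 distance of 1.00 Å at the product end of the path, and the transition state has an H10-O2 length of 1.29 Å in the transition structure. O8-H4 at the saddle point, 1.04 Å, is shorter than H10-O2, 1.29 Å. The bond orders around H10 at the saddle point are H10-O2 with a bond order of 0.38 at the transition state and N10-H10 with a bond order of 0.49. The reactant has N10-H10 of length 1.04 Å at the path's reactant end. The transition state shows N10-H10 of length 1.23 Å in the transition structure. The forecast of 1.15 Å for N10-H10 lay 0.08 Å too short. The potential aims to copy ωB97M-V in def2-TZVPD. The energy of the saddle point was lowered by three tenths of a kcal/mol, to agree with DFT on similar steps.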